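The case considered in this section is a ring closure within a single molecule, `C=[C:6]=[N+:7](C)/[C-:9]=C/C>>C=[C:6]1/[C:9](=C/C)[N:7]1C`. In the reactant `C=[C:6]=[N+:7](C)/[C-:9]=C/C` the nitrogen N7 carries a formal positive charge and a methyl group, and it stands between the two carbons that react. C6 is drawn with two double bonds, one to N7 and one to a terminal methylene group. C9 carries the formal negative charge, is drawn singly bonded to N7, and is doubly bonded to a carbon that bears a methyl group. In the product `C=[C:6]1/[C:9](=C/C)[N:7]1C` both formal charges are gone. C6, C9 and N7 make up a small ring there, the methylene group remains on C6 as a double bond outside the ring, and the ethylidene group remains on C9 in the same way.

One bond is new: C9-C6 forms. As drawn, N7-C6 drops to a single bond. C6 and C9 are both attached to N7 from the outset, so the reacting atoms form a ring of three atoms at the transition state.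

The drawings leave several things open. How distant are C6 and C9 at the start of the stretch in which the bonds change, and what has been paid in energy at that point? Where on that stretch does the transition state lie, and how high is it? Does the bonding change in one stage or in several? And where do the C9-C6 distance and the energy stand at the product end?

Two conventions are needed for the account of the path. On bonding, bond orders are Wiberg bond orders in the IAO basis. On energies, what follows is electronic energy at B3LYP-D3(BJ)/def2-SVP in the gas phase wherever nothing else is named, with each barrier counted from the minimum at the reactant end of the path.

The thing to look at in the molecule at the reactant end of the stretch is the gap between the two carbons across N7: at 1% of the stretch of the path in which the bonds change the electronic energy at B3LYP-D3(BJ)/def2-SVP in the gas phase is 10.8 kcal/mol above the minimum at the reactant end of the path, with C9-C6 at 2.31 Å (bond order 0.40).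

The next matter is the position of the saddle point. In the calculation, the transition state lies at 24% of the stretch of the path in which the bonds change, and judged by how far the bond changes have come, the transition state is central. The new bond has its own marker on the same scale: C9-C6 reaches half of its change at 32% of the stretch of the path in which the bonds change. On the question of stages, along the path the bonds change in one stage.

The height of the saddle point comes out as a 17.2 kcal/mol barrier in electronic energy above the minimum at the reactant end of the path at B3LYP-D3(BJ)/def2-SVP in the gas phase. A single-point evaluation on the same geometries yields an 18.4 kcal/mol barrier in electronic energy above the minimum at the reactant end of the path at ωB97M-V/def2-TZVP//B3LYP-D3(BJ)/def2-SVP in the gas phase.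

What remains is the product end, where the quantities of interest are the length of the ring bond between the two carbons and the energy of the closed structure: at 99% of the stretch of the path in which the bonds change the electronic energy at B3LYP-D3(BJ)/def2-SVP in the gas phase is 30.8 kcal/mol below the minimum at the reactant end of the path, with C9-C6 at 1.42 Å (bond order 1.01).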